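What has to be made and broken in `CC(C)[C@:9]1(C)[O:5][O:3][O:4][CH2:2]1>>[O:4]=[CH2:2].CC(C)/[C:9](C)=[O+:5]/[O-:3]`, and how high is the barrier of that step?

The two bonds to break are C9-C2 and O3-O4, and no bond joins a new pair of atoms. The step drawn here, read from left to right, is a cycloreversion of a primary ozonide to a carbonyl oxide and a carbonyl compound. The reactant `CC(C)[C@:9]1(C)[O:5][O:3][O:4][CH2:2]1` is a five-membered ring of C9, O5, O3, O4 and C2, with three oxygen atoms in a chain between the two carbons. C2 is a methylene carbon bearing two hydrogens, and C9 is a stereocentre bearing a methyl group and an isopropyl group. The ring comes apart into two molecules. One is formaldehyde, `[CH2:2]=[O:4]`, where O4-C2 rises to a double bond. The other is the carbonyl oxide `C/[C:9](=[O+:5]\[O-:3])C(C)C`, where C9-O5 rises to a double bond, O5 carries the positive formal charge and O3, now terminal, carries the negative one.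

Electronic energies in the gas phase, barriers from the reactant at its lowest located minimum; both levels on geometries from B3LYP-D3(BJ)/def2-SVP. -0.2 kcal/mol: by so much this step's barrier moves from B3LYP/def2-SVP, 15.3 kcal/mol, to B3LYP-D3(BJ)/def2-SVP, 15.1 kcal/mol. Of its class 31 steps are computed alike: for them that move has a median of -0.3 kcal/mol, and eight of ten lie between -0.8 kcal/mol and +0.1 kcal/mol: this step lies inside that span. In the median the class hardly moves, by -0.3 kcal/mol: what matters is the allowance; for a next step computed alike expect the barrier at B3LYP-D3(BJ)/def2-SVP within 0.5 kcal/mol of its barrier at B3LYP/def2-SVP plus the class's median: eight of ten or more of the counted steps lay inside. Left as it stands, this step's 15.3 kcal/mol at B3LYP/def2-SVP lies 0.2 kcal/mol from its barrier at B3LYP-D3(BJ)/def2-SVP; once the median is added the distance is 0.1 kcal/mol (the sum: 15.0 kcal/mol): within the allowance. This step is one of the 31 steps counted.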